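Notes to self on the azide plus cyclopropene step. What the forecaster could see: the two drawn reactants, the drawn product, the list of bonds that change, and the level and medium asked for. What it could not see: any energy, any length, any bond order from the calculation.

The structures as drawn: partner A is `[N-:1]=[N+:9]=[N:5]c1ccc(F)cc1`, which bears N1, N5 and N9, and partner B is `C[C:6]1=[CH:4]C1`, which bears C4 and C6. The whole reaction is `Fc1ccc([N:5]=[N+:9]=[N-:1])cc1.C[C:6]1=[CH:4]C1>>C[C@:6]12C[C@H:4]1[N:1]=[N:9][N:5]2c1ccc(F)cc1`. N5 carries the fluorophenyl ring, N9 is the middle nitrogen and N1 is the terminal one. C6 carries the methyl group and C4 carries a hydrogen. N5-C6 forms and N1-C4 forms, so a five-membered ring closes onto the three-membered one.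

Now the forecast. The forecaster reasoned that the double bond inside the three-membered ring should be unusually reactive. It reasoned that this would bring the barrier down and make the reaction release a lot of energy. The saddle point was therefore expected to come early, with both new bonds still long. On the two bonds, the forecaster thought that N1 would bond more readily to the less substituted C4. It expected N5-C6 to stay the longer contact, since N5 bears the aryl group and C6 the methyl group.

On to the calculation, geometry to begin with. The path runs in one stage, and the reacting atoms form a ring of five atoms at the saddle point, which has a single imaginary frequency of 398i cm-1. The optimised saddle point has N5-C6 at 2.30 Å at the transition state. For this contact, the forecast of 2.35 Å for N5-C6 came out 0.05 Å too long, which counts as a hit. The other contact comes out as N1-C4 at 2.19 Å. The forecast of 2.12 Å for N1-C4 came out 0.07 Å too short, which counts as a hit. For reference, the product end has N5-C6 at 1.44 Å at the product end of the path and N1-C4 at 1.44 Å.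

How far have the bonds come? A convention is needed here: by bond order is meant the Wiberg bond order in the IAO basis, by charge the IAO charge, at B3LYP-D3(BJ)/def2-SVP. In these terms N5-C6 has covered 22% of the way to its product bond order at the transition state, and N1-C4 has covered 28% of the way to its product bond order. Averaged, the two forming bonds have made 25% of their change in bond order on average. The azide and the alkene show a bond order of 1.40 for N5-N9, a bond order of 2.15 for N1-N9 and a bond order of 1.57 for C6-C4. Charge flow between the partners: partner A has taken up 0.04 e of charge at the transition state. As to where the saddle point lies on the path, the blind forecast that the transition state would be early holds: the saddle point is early.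

Then the energies. Convention: energies are given in electronic energy at ωB97M-V/def2-TZVP//B3LYP-D3(BJ)/def2-SVP in the gas phase, unless something else is named, and a barrier is counted from the complex of the two partners. The path ends with a -49.4 kcal/mol reaction energy in electronic energy between the minima at the two ends of the path at ωB97M-V/def2-TZVP//B3LYP-D3(BJ)/def2-SVP in the gas phase. Counted from the complex, the geometry level itself has a barrier in electronic energy above the complex of the two partners at B3LYP-D3(BJ)/def2-SVP in the gas phase that comes to 15.4 kcal/mol. Splitting the climb from the separated molecules into its parts, the 16.5 kcal/mol of electronic energy to distort partner A, the 6.4 kcal/mol of electronic energy to distort partner B and the electronic interaction energy of -13.8 kcal/mol between them add up to the barrier of 9.1 kcal/mol in electronic energy above the separated molecules at B3LYP-D3(BJ)/def2-SVP in the gas phase. Keep basis-set superposition in mind: with a double-zeta basis, partners that sit close use each other's basis functions, so the complex and the saddle point both come out a few kcal/mol too low relative to the separated molecules. Between the two partners, the electronic distortion energy of partner A at B3LYP-D3(BJ)/def2-SVP in the gas phase, 16.5 kcal/mol, is larger than that of partner B, 6.4 kcal/mol. A check on the medium: going from the gas phase to a conductor-like polarizable continuum model of toluene at B3LYP-D3(BJ)/def2-SVP, in electronic energy, moves the barrier, counted from the separated molecules, by 0.5 kcal/mol, which counts as about the same. Likewise, going from the gas phase to a conductor-like polarizable continuum model of acetonitrile at B3LYP-D3(BJ)/def2-SVP, in electronic energy, moves the barrier, counted from the separated molecules, by 0.9 kcal/mol, which counts as about the same.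

At the reference functional the saddle point stands at a barrier in electronic energy above the complex of the two partners at ωB97M-V/def2-TZVP//B3LYP-D3(BJ)/def2-SVP in the gas phase that comes to 19.4 kcal/mol. Regarding that value, the blind forecast of 13.0 kcal/mol for the barrier in electronic energy above the complex of the two partners at ωB97M-V/def2-TZVP//B3LYP-D3(BJ)/def2-SVP in the gas phase came out 6.4 kcal/mol too low.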